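How far does the barrier of the step `Br/[CH:1]=[CH:4]/[CH:8]=[CH2:3].CO[C:6]1=[CH:7]CCC1=O>>CO[C@@:6]12C(=O)CC[C@@H:7]1[CH2:3][CH:8]=[CH:4][C@@H:1]2Br` differ from level to level when the structures stay the same?

Two bonds have to be made, C3-C7 and C1-C6, and the drawing shows no bond broken outright. C7-C6 drops to a single bond, as do C3-C8 and C4-C1, while C8-C4 rises to a double bond. The step drawn here, read from left to right, is a Diels-Alder reaction. C3 and C1 are the two ends of the chain in `[CH2:3]=[CH:8]/[CH:4]=[CH:1]/Br`, C1 bearing the bromine, and C7 and C6 are the ring double bond of `CO[C:6]1=[CH:7]CCC1=O`, C6 bearing the methoxy group. The saddle point and the minima on both sides were optimised at B3LYP-D3(BJ)/def2-SVP in the gas phase; every other level is a single point on those structures. At the saddle point the reacting atoms form a ring of six atoms, and the transition state is endo.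

What does each of the other levels do to the barrier, and what does the barrier read at each? What reaction energy goes with each level?

Throughout, unless something else is named, an energy here is an electronic energy at B3LYP-D3(BJ)/def2-SVP in the gas phase and a barrier is counted from the separated molecules. Start with the dispersion term: at B3LYP-D3(BJ)/def2-SVP, in electronic energy, the D3(BJ) dispersion term lowers the barrier, counted from the separated molecules, by 13.2 kcal/mol. One basis set is exchanged for another next: set against B3LYP-D3(BJ)/def2-SVP, B3LYP-D3(BJ)/6-31G(d)//B3LYP-D3(BJ)/def2-SVP moves the barrier, counted from the separated molecules, by 0.3 kcal/mol: the two values count as about the same; both barriers are in electronic energy in the gas phase. A further level brings its own functional and basis set: set against B3LYP-D3(BJ)/def2-SVP, M06-2X/def2-TZVP//B3LYP-D3(BJ)/def2-SVP raises the barrier, counted from the separated molecules, by 8.6 kcal/mol; both barriers are in electronic energy in the gas phase. The same goes for the next single point: set against B3LYP-D3(BJ)/def2-SVP, PBE0-D3(BJ)/def2-TZVP//B3LYP-D3(BJ)/def2-SVP raises the barrier, counted from the separated molecules, by 3.7 kcal/mol; both barriers are in electronic energy in the gas phase. The last shift keeps the basis set of the geometry's own level: set against B3LYP-D3(BJ)/def2-SVP, ωB97X-D/def2-SVP//B3LYP-D3(BJ)/def2-SVP raises the barrier, counted from the separated molecules, by 5.0 kcal/mol; both barriers are in electronic energy in the gas phase.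

Now the barriers themselves, in the same order of levels, beginning at the geometry's own. Level after level on the same structures (the saddle point and the minima on both sides, from B3LYP-D3(BJ)/def2-SVP), the barrier in electronic energy above the separated molecules in the gas phase reads 9.3 kcal/mol at B3LYP-D3(BJ)/def2-SVP, 22.5 kcal/mol at B3LYP/def2-SVP, 9.6 kcal/mol at B3LYP-D3(BJ)/6-31G(d), 17.9 kcal/mol at M06-2X/def2-TZVP, 13.0 kcal/mol at PBE0-D3(BJ)/def2-TZVP and 14.3 kcal/mol at ωB97X-D/def2-SVP.

Now the reaction energies, in the same order. The step from the two reactants to the product carries a -36.4 kcal/mol reaction energy at B3LYP-D3(BJ)/def2-SVP in the gas phase, in electronic energy, between the separate, relaxed molecules of the two sides. The calculation then gives a -23.3 kcal/mol reaction energy at B3LYP/def2-SVP//B3LYP-D3(BJ)/def2-SVP in the gas phase, in electronic energy, between the separate, relaxed molecules of the two sides. Next comes a -35.9 kcal/mol reaction energy at B3LYP-D3(BJ)/6-31G(d)//B3LYP-D3(BJ)/def2-SVP in the gas phase, in electronic energy, between the separate, relaxed molecules of the two sides. The following single point yields a -33.6 kcal/mol reaction energy at M06-2X/def2-TZVP//B3LYP-D3(BJ)/def2-SVP in the gas phase, in electronic energy, between the separate, relaxed molecules of the two sides. After it stands a -36.5 kcal/mol reaction energy at PBE0-D3(BJ)/def2-TZVP//B3LYP-D3(BJ)/def2-SVP in the gas phase, in electronic energy, between the separate, relaxed molecules of the two sides. The last single point brings a -41.8 kcal/mol reaction energy at ωB97X-D/def2-SVP//B3LYP-D3(BJ)/def2-SVP in the gas phase, in electronic energy, between the separate, relaxed molecules of the two sides.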